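`C[BH-:5](C)[O+:6]=[C:1](C1CC1)C1CC1`

Take the left-hand structure and read what sits on the reacting atoms. The boron B5 carries two methyl groups, the hydrogen H5 and the oxygen O6. The carbon C1 carries two cyclopropyl groups, and O6 is double-bonded to it. Each cyclopropyl group is a ring of three carbons. Here is the reaction as drawn: `C[BH-:5](C)[O+:6]=[C:1](C1CC1)C1CC1>>C[B:5](C)[O:6][CH:1](C1CC1)C1CC1`.

The step drawn here, read from left to right, is a hydride shift from boron to carbon in the Lewis adduct of a borane and a carbonyl compound.

What went into that adduct, then? You can see a ketone, with its two cyclopropyl groups on the carbonyl carbon C1, and a borane, with two methyl groups and one hydrogen on B5. The link between them is B5-O6, drawn as a single bond on both sides of the arrow. Where are the formal charges? B5 bears a negative charge and O6 a positive one, both in one overall neutral molecule.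

Now, which bonds change? H5 moves from boron to carbon: B5-H5 breaks and H5-C1 forms as a new bond. C1-O6 drops to a single bond. What about the groups around these atoms? The methyl groups stay on B5 and the cyclopropyl groups stay on C1, with both rings intact as drawn.

What is new in the product? C1 now bears the former H5 beside O6 and its two cyclopropyl groups, all on single bonds. B5 now bears two methyl groups and O6, three bonds in all, and the formal charges are gone.

Geometries from B3LYP-D3(BJ)/def2-SVP; on them electronic energies in the gas phase, barriers from the reactant at its lowest located minimum.

Between B3LYP/def2-SVP and B3LYP-D3(BJ)/def2-SVP this step's barrier moves by -1.9 kcal/mol: from 17.5 kcal/mol to 15.6 kcal/mol.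

The class's own record, 120 steps computed alike: a median move of -1.0 kcal/mol, eight of ten from -1.9 kcal/mol to -0.5 kcal/mol: this step lies at the lower edge of that span.

For a next step of this class computed alike: add the class's median to the barrier at B3LYP/def2-SVP and allow for 0.9 kcal/mol: in eight of ten or more of these steps the sum lay that near the barrier at B3LYP-D3(BJ)/def2-SVP.

This step's own sum, 16.5 kcal/mol, misses its barrier at B3LYP-D3(BJ)/def2-SVP by 0.9 kcal/mol: within the allowance; without the median added the miss is 1.9 kcal/mol; this step is itself among the 120 steps counted.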